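How high is the climb for this step, and where does it end? I start from the drawing: `CO[NH2+:9]/[C:2](=C/C(C)(C)C)[O-:6].[OH2:8]>>CO[NH:9]/[C:2](=C/C(C)(C)C)[OH:6].[OH2:8]`. The step drawn here, read from left to right, is a proton transfer step of an addition of a nitrogen nucleophile to a heterocumulene (the proton moves in the zwitterion over one relay molecule). Partner A is `CO[NH2+:9]/[C:2]([O-:6])=C/C(C)(C)C`, which bears C2, H9, O6 and N9, and partner B is `[OH2:8]`, which bears H8 and O8.

I read the left side. N9 bears a methoxy group, C2 and two hydrogens, one of them H9. It carries the formal positive charge. O6 sits on C2 and carries the formal negative charge. C2 is double-bonded to a carbon that bears a tert-butyl group. That double bond stands on both sides. Now the right side. The former H9 sits on O8, and the former H8 sits on O6. I write down the changes. Two bonds form: H9-O8 and O6-H8. Two bonds break: H9-N9 and O8-H8. The water on the right keeps O8 but holds H9 in place of H8. So O8 hands on one hydrogen and takes up another.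

Does the path break up into separate stages? The path has a single stage. I go straight to the saddle point and look at the four bonds. The optimised structure has 1.39 Å for H9-O8 and 1.17 Å for O6-H8 and 1.17 Å for H9-N9 and 1.27 Å for O8-H8 at the transition state.

How far has each bond come? Bond orders are Wiberg bond orders in the IAO basis and charges are IAO charges, at B3LYP-D3(BJ)/ma-def2-SVP (with p functions on hydrogen). I take H9 now. H9-N9 stands at 31% of its change in bond order at the transition state, and H9-O8 stands at 33% of its change in bond order. Along the path H9-O8 and H9-N9 change together. Then H8. O8-H8 stands at 53% of its change in bond order at the transition state, and O6-H8 stands at 56% of its change in bond order. Where does the saddle point lie between the two ends? The saddle point is central, and on average the four forming and breaking bonds stand at 43% of their change in bond order at the transition state.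

Which partner gives up charge? Partner A has given up 0.13 e of charge at the transition state, and partner B has taken up 0.13 e of charge at the transition state. How do the frontier orbitals of the two partners line up? The gap from the HOMO of partner A to the LUMO of partner B at B3LYP-D3(BJ)/ma-def2-SVP (with p functions on hydrogen), 6.6 eV, is smaller than the gap from the HOMO of partner B to the LUMO of partner A at B3LYP-D3(BJ)/ma-def2-SVP (with p functions on hydrogen), 8.8 eV.

Energies come next. The level is ωB97M-V/def2-TZVP//B3LYP-D3(BJ)/ma-def2-SVP (with p functions on hydrogen) in a conductor-like polarizable continuum model of water, the energies are given in free energy (low modes after Grimme, 1 M) and a barrier is counted from the separated molecules, unless something else is named; the geometries were optimised in that medium too. What does it cost, in electronic energy, to bend each partner into shape? The electronic distortion energy of partner B at B3LYP-D3(BJ)/ma-def2-SVP (with p functions on hydrogen) in a conductor-like polarizable continuum model of water, 31.0 kcal/mol, is larger than that of partner A, 11.9 kcal/mol. Between them the calculation finds an electronic interaction energy of -42.8 kcal/mol between the two distorted partners at the transition state at B3LYP-D3(BJ)/ma-def2-SVP (with p functions on hydrogen) in a conductor-like polarizable continuum model of water.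

Now the height of the step itself. The climb comes out as a barrier of 8.5 kcal/mol above the separated molecules, in free energy (low modes after Grimme, 1 M) at ωB97M-V/def2-TZVP//B3LYP-D3(BJ)/ma-def2-SVP (with p functions on hydrogen) in a conductor-like polarizable continuum model of water. And the end of the step? It closes with a -11.3 kcal/mol reaction energy between the separate, relaxed molecules of the two sides, in free energy (low modes after Grimme, 1 M) at ωB97M-V/def2-TZVP//B3LYP-D3(BJ)/ma-def2-SVP (with p functions on hydrogen) in a conductor-like polarizable continuum model of water.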